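Which groups sit at the reacting atoms of this step, and which bonds change between them?

Start with the drawing: `O=[C:5]1[CH2:4][C@:8](c2ccccc2)(c2ccncc2)[O:6]1>>O=[C:5]=[O:6].c1ccc([C:8](c2ccncc2)=[CH2:4])cc1`. As drawn, from left to right, this step is a loss of carbon dioxide from a beta-lactone ([2+2] cycloreversion to an alkene).

The ring of the reactant has four members: C5, C4, C8 and O6. C8 bears two aromatic rings, a phenyl ring and a pyridine ring, and the pyridine ring is attached through the carbon opposite its nitrogen. With O6 and C4 as its other partners, C8 carries four different groups and is the stereocentre of the reactant. C4 is a methylene carbon with two hydrogens. C5 is the carbonyl carbon of the lactone, with a double bond to its exocyclic oxygen. O6 is the ester oxygen between C5 and C8.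

Two bonds break: C4-C5 breaks, and C8-O6 breaks. One product is carbon dioxide, in which C5 carries O6 and the carbonyl oxygen, and O6-C5 rises to a double bond. The other product is an alkene, in which C4-C8 rises to a double bond. C4 is the methylene end of that alkene, and C8 is the end that bears the phenyl and pyridine rings. C8 has three partners in this product and is no stereocentre there.

Barriers are heights above the reactant at its lowest located minimum; the geometries are those optimised in the gas phase, and a solvent model enters by single-point energies on them; every barrier here is an electronic energy at B3LYP-D3(BJ)/def2-SVP. This step's barrier stands at 29.2 kcal/mol in the gas phase and at 26.3 kcal/mol in a conductor-like polarizable continuum model of toluene; the shift with the change of medium is -2.9 kcal/mol. Looking at all 172 counted steps of this class, a median shift of -2.1 kcal/mol is found, and a span of -3.5 kcal/mol to -0.3 kcal/mol for eight of ten; this step belongs to those counted and lies within that span. As for a further step of this class, the barrier in the gas phase less 2.1 kcal/mol serves as the estimate of the one in the conductor-like model of toluene, plus or minus 1.8 kcal/mol, the span's greatest distance from the median; the margin speaks of the shift alone and leaves open whether the continuum model is right; at 1.8 kcal/mol the margin is over half of the median's 2.1 kcal/mol: the rule says which way the barrier shifts rather than how far. On the present step 29.2 kcal/mol less 2.1 kcal/mol comes out at 27.1 kcal/mol; the barrier computed in the conductor-like model of toluene is 26.3 kcal/mol; the gap, 0.8 kcal/mol, lies inside the margin; without the 2.1 kcal/mol of the rule the gap is 2.9 kcal/mol. On the same geometries the more reliable ωB97M-V/def2-TZVP gives this step a gas-phase barrier of 36.8 kcal/mol.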